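`C1CCC(/[CH:2]=[CH:4]/[O:9][CH2:1][C:5]#[CH:3])C1`

Two bonds decide this case for you: C2-C3 has to be made and O9-C1 has to be broken, and you can find all four atoms in the reaction as drawn, `C1CCC(/[CH:2]=[CH:4]/[O:9][CH2:1][C:5]#[CH:3])C1>>C1CCC([C@H:2]([CH:3]=[C:5]=[CH2:1])[CH:4]=[O:9])C1`. As drawn, from left to right, this step is a propargyl Claisen-type [3,3]-sigmatropic rearrangement to an allene.

What are you looking at on the left? The reactant is an ether with two different arms on O9. One arm is an enol: O9 is bonded to C4, and C4 carries a double bond to C2. The other arm is a propargyl group: O9 is bonded to the methylene carbon C1, C1 is bonded to C5, and C5 carries a triple bond to C3, the end of the chain.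

What sits at the reacting atoms? C2 bears one hydrogen and a cyclopentyl group, a saturated ring of five carbons. C4 bears one hydrogen, C1 two, C3 one and C5 none, so the cyclopentyl group is the one substituent you have to keep in mind.

Now, what becomes of the other bonds? C4-O9 rises to a double bond. C2-C4 drops to a single bond. C1-C5 rises to a double bond. C5-C3 goes from a triple bond to a double bond. At the saddle point, the reacting atoms form a ring of six atoms: C2, C4, O9, C1, C5 and C3.

And what is new on the right? You get an aldehyde group at C4 and an allene running from C3 through C5 to a methylene end at C1, and C2 now bears the aldehyde carbon, the allene carbon, the cyclopentyl group and its hydrogen.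

On geometries from B3LYP-D3(BJ)/def2-SVP throughout: electronic energies in the gas phase, with barriers from the reactant at its lowest located minimum. This step's barrier is 29.4 kcal/mol at B3LYP/def2-SVP and 26.4 kcal/mol at B3LYP-D3(BJ)/def2-SVP: it moves by -3.0 kcal/mol. Its class, 177 steps computed alike, has a median of -2.6 kcal/mol for that change, with eight of ten from -4.3 kcal/mol to -1.2 kcal/mol: this step lies inside that span. The barrier at B3LYP/def2-SVP with the class's median added came within 1.7 kcal/mol of the barrier at B3LYP-D3(BJ)/def2-SVP in eight of ten or more of these steps: allow for as much on a next step of the class. For this step too the sum came within the allowance: 26.8 kcal/mol, 0.4 kcal/mol from its barrier at B3LYP-D3(BJ)/def2-SVP; without the median added the miss is 3.0 kcal/mol; this step is itself among the 177 steps counted.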